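I start with what is drawn. The hydrogen member has `[CH:7]#[N+:2][S-:5]`, with a hydrogen on C7. The phenyl member has `[S-:5][N+:2]#[C:7]c1ccccc1`, with a phenyl ring on that same carbon. The partner in both is `[CH2:1]=[CH:6]OC`, with a methoxy group on C6 and a methylene end at C1. Now the bonds. Two bonds form: C7-C1 and S5-C6. C1-C6 drops to a single bond, and C7-N2 drops from a triple to a double bond. The product is a five-membered ring. The varied group stands on an atom that gains a bond. I fix that and move on.

What should a phenyl ring do at that spot? The forecaster reasoned that the ring would conjugate with the dipole in the reactant. It thought that this conjugation would be partly lost as C7 bends out of line. The forecaster argued that the hydrogen member would lose nothing of the kind. The ring should also stand in the way of the incoming partner and hold the two molecules slightly apart. The forecaster thought that the ring might lower the empty orbital of the dipole, and that this would help with the partner. The forecaster concluded that the two penalties would outweigh that help. The forecaster expected the hydrogen member to have the lower barrier. It guessed a size for the gap as well.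

The level is ωB97M-V/def2-TZVP//B3LYP-D3(BJ)/def2-SVP in the gas phase and the energies are given in electronic energy, unless something else is named; a barrier is counted from the separated molecules. The blind forecast that the hydrogen member would have the lower barrier holds: the barrier in electronic energy above the separated molecules at ωB97M-V/def2-TZVP//B3LYP-D3(BJ)/def2-SVP in the gas phase for the hydrogen member, 8.0 kcal/mol, is lower than that for the phenyl member, 9.4 kcal/mol. On the size of the gap, the blind forecast of 2.0 kcal/mol for the gap by which the hydrogen member would lie below the other, both barriers taken in electronic energy above the separated molecules at ωB97M-V/def2-TZVP//B3LYP-D3(BJ)/def2-SVP in the gas phase, came out 0.6 kcal/mol too large, which counts as a hit.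

Now I put the two members side by side. The barrier in electronic energy above the separated molecules at ωB97M-V/def2-TZVP//B3LYP-D3(BJ)/def2-SVP in the gas phase of the phenyl member lies 1.4 kcal/mol above that of the hydrogen member.

Next, each transition state. The ring sits on C7. The bond to ask about is C7-C1. Then comes S5-C6, at the other end of the dipole. I need a scale for progress. The bond orders are of Wiberg's kind, in the IAO basis, at B3LYP-D3(BJ)/def2-SVP. The two members are about the same in the mean share of their change in bond order that the two forming bonds have made, the share of its change in bond order that C7-C1 has made, the share of its change in bond order that S5-C6 has made and the synchronicity, all at the transition state. That covers both new bonds at once. I still want the position on the path. The transition state is early in both members.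

Now I go to where the step ends, the closed ring of each member. The reaction energy in electronic energy between the separate, relaxed molecules of the two sides at ωB97M-V/def2-TZVP//B3LYP-D3(BJ)/def2-SVP in the gas phase for the phenyl member, -50.2 kcal/mol, is higher than that for the hydrogen member, -52.0 kcal/mol.

I take one more look at the two barriers, on the method of the geometries. The barrier in electronic energy above the separated molecules at B3LYP-D3(BJ)/def2-SVP in the gas phase for the phenyl member, 4.0 kcal/mol, is higher than that for the hydrogen member, 2.6 kcal/mol.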